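What could the forecaster see, and what was hidden from it? It saw the two reactants, `[C:5](=[NH:6])=[CH2:4]` and `[H]/N=[C:9](/C#N)[NH:2]C`, and the one product, `[H]/N=[C:9](/C#N)[CH2:4]/[C:5](=[N:6]/[H])[NH:2]C`. It was told which bonds change, and it saw no number of the calculation. The drawn structures say this much: C4-C9 forms, N2-C5 forms, and N2-C9 breaks. The four atoms C4, C5, N2 and C9 make up the ring of the transition state.

How did the reasoning run from there? The forecaster reasoned that C5 should take up electron density and that C4 should give it. It thought that the lone pair on N2 would reach for C5, and that C9 would welcome C4 because of the cyano group and the imine nitrogen on it. The forecaster expected N2-C5 to be fairly developed at the transition state and C4-C9 to be still long. The forecaster argued that the four-membered ring would cost energy and that the amidine would have to twist out of conjugation. It reasoned that the match of the two partners should bring the barrier down again. The forecaster judged that the product should lie below the reactants, and it expected a central transition state.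

What has to be known before any number is read? Whose numbers they are.

The saddle point and the energies are the RGD1 data set's: electronic energies at B3LYP-D3/TZVP in the gas phase, each side as the set optimised it, each molecule on its own. The set assigned the saddle point to this reaction with a trained classifier and reports no path followed from it at a DFT level. Bond orders (Wiberg, IAO basis) and IAO charges are ours, at B3LYP-D3(BJ)/def2-SVP on the set's geometries.

How long are the three bonds of the ring that form or break? The saddle point shows lengths of 2.18 Å for C4-C9 and 1.55 Å for N2-C5 and 1.62 Å for N2-C9 at the transition state. How much bonding stands in these lengths? The calculation gives a C4-C9 bond order of 0.35, an N2-C5 bond order of 0.80 and an N2-C9 bond order of 0.73. On the share of its change that each has made: C4-C9 has made 35% of its change in bond order, and N2-C5 has made 69% of its change in bond order. For the breaking bond, N2-C9 has made 38% of its change in bond order. Over all of them, the three forming and breaking bonds have made 47% of their change in bond order on average. Where does the charge sit in the ring? The calculation gives -0.46 e on C4 and 0.23 e on C5.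

How high is the saddle point? The calculation gives a 47.6 kcal/mol barrier above the separate reactants. What does the product side show? It comes with a reaction energy of -29.9 kcal/mol. For the way back the calculation gives a 77.5 kcal/mol reverse barrier above the product.

Now the verdicts, item by item. On the carbon-carbon distance: the blind forecast of 2.20 Å for C4-C9 at the transition state came out 0.02 Å too long, which counts as a hit. On the nitrogen-carbon distance: the forecast of 1.65 Å for N2-C5 came out 0.10 Å too long, which counts as a hit. On the place of the saddle point between the two sides: the blind forecast that the transition state would be central holds: the saddle point is central. On the energy: the blind forecast of 33.0 kcal/mol for the barrier came out 14.6 kcal/mol too low.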